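At the reactant end of the path stands `C[N:3]1[O:5][CH:9]=[CH:4][NH:1]1`, a ring of five atoms as drawn. N3 carries the methyl group and is joined to both O5 and N1; N1 carries a hydrogen and is joined to C4; C4 and C9 share the drawn double bond; C9 is joined to O5, which completes the ring. The product is `C/[N:3]=[NH+:1]/[CH:4]=[CH:9]\[O-:5]`, an open chain with a formal positive charge on N1 and a formal negative charge on O5. Setting the two drawings side by side shows what the step has to do. One bond is cut: N3-O5 breaks. No new bond is made between atoms that were unconnected. In the drawings, N3-N1 rises to a double bond, while the chain from N1 through C4 and C9 to O5 is written with the same bonds on both sides. The whole labelled change is `C[N:3]1[O:5][CH:9]=[CH:4][NH:1]1>>C/[N:3]=[NH+:1]/[CH:4]=[CH:9]\[O-:5]`.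

Three questions are left open by the drawings. Where along the path does the transition state lie? How high is the barrier to opening the ring? How far has the single breaking bond come at the points that can be inspected? The bond inspected at each point of the path is N3-O5, in its length and in its bond order, and this discussion is limited to that bond.

Two conventions are needed before any value is quoted. Throughout, by bond order is meant the Wiberg bond order in the IAO basis. As for energies, unless something else is named, an energy here is an electronic energy at B3LYP-D3(BJ)/def2-SVP in the gas phase, and a barrier is counted from the minimum at the reactant end of the path.

The position of the saddle point comes next, and the transition state comes at 18% of the stretch of the path in which the bonds change. In the computed classification, judged by how far the bond changes have come, the transition state is early. The reacting atoms form a ring of five atoms there, the same five that make up the drawn heterocycle.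

The thing to look at just beyond the saddle point is the separation of N3 and O5 and what remains of their bond order. The computed path shows that at 24% of the stretch of the path in which the bonds change the electronic energy at B3LYP-D3(BJ)/def2-SVP in the gas phase is 0.8 kcal/mol above the minimum at the reactant end of the path, with N3-O5 at 1.79 Å (bond order 0.58).

How high, then, is the barrier itself? The opening of the ring has a barrier in electronic energy above the minimum at the reactant end of the path at B3LYP-D3(BJ)/def2-SVP in the gas phase that comes to 0.9 kcal/mol. A single-point evaluation on the same geometries yields a barrier in electronic energy above the minimum at the reactant end of the path at ωB97M-V/def2-TZVP//B3LYP-D3(BJ)/def2-SVP in the gas phase that comes to 4.6 kcal/mol. Both values are model results, and each is tied to its own method; which of them stands closer to the truth is a matter this case leaves open.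

A further marker for the breaking bond is available: N3-O5 is half changed at 35% of the stretch of the path in which the bonds change. On the overall form of the profile, the path runs in one stage.

What remains is to inspect the molecule on the product side of the stretch, where the question is how much contact is still present between N3 and O5 and where the energy stands relative to the starting minimum. In the calculation, at 72% of the stretch of the path in which the bonds change the electronic energy at B3LYP-D3(BJ)/def2-SVP in the gas phase is 8.2 kcal/mol below the minimum at the reactant end of the path, with N3-O5 at 2.19 Å (bond order 0.20).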